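Bonds to sort out, by atom label, in `C[N-:4][N+:7]#[C:8]c1ccc(F)cc1.N#C[C:9]#[CH:5]>>C[n:4]1[n:7][c:8](-c2ccc(F)cc2)[cH:5][c:9]1C#N`. As drawn, from left to right, this step is a 1,3-dipolar cycloaddition of a nitrile imine to an alkyne. C8-C5 and N4-C9 have to be made: those are the two new bonds. Nothing has to break outright, and the other changes lie in bonds that stay between the same atoms. C8-N7 is drawn as a triple bond in the nitrile imine, C5-C9 is drawn as a triple bond in the alkyne, and both stand as ring bonds in the product. N7-N4 links the same two nitrogens on both sides of the arrow. Now the molecules, for when I come back to this. The nitrile imine is a chain of three reacting atoms, N4, N7 and C8. N4 carries the formal negative charge and a methyl group, N7 carries the formal positive charge and has no substituent, and C8 carries a phenyl ring with a fluorine para to the point of attachment. In the alkyne the reacting carbons are C5 and C9: C5 is the terminal carbon and carries a hydrogen, and C9 carries the cyano group. The pairing as drawn puts the methyl-bearing N4 on the cyano-bearing C9, and the aryl-bearing C8 on the hydrogen-bearing C5. What is new in the product is a five-membered ring with two adjacent nitrogens and neutral atoms throughout, with N7 as the ring nitrogen that carries just its two ring neighbours. Geometries from B3LYP-D3(BJ)/def2-SVP; on them electronic energies in the gas phase, barriers from the complex of the two partners. The barriers here count from the complex to which the two molecules first bind: at B3LYP-D3(BJ)/def2-SVP it lies 5.9 kcal/mol below them, and from them the barrier would read -2.3 kcal/mol, a negative number. The depth of the complex is no sharp number here: in a double-zeta basis close partners borrow each other's basis functions, and that lowers both the complex and the transition state by a few kcal/mol against the separated molecules. This step's barrier reads 3.6 kcal/mol at B3LYP-D3(BJ)/def2-SVP and 6.1 kcal/mol at ωB97M-V/def2-TZVP, a move by +2.5 kcal/mol. Eight of ten of the 153 steps of its class computed alike show a move between +0.7 kcal/mol and +2.9 kcal/mol, with a median of +1.8 kcal/mol: this step lies inside that span. A next step of this class computed alike: its barrier at B3LYP-D3(BJ)/def2-SVP plus the class's median, give or take 1.1 kcal/mol, is what to expect at ωB97M-V/def2-TZVP: it held in eight of ten or more of these steps. On this step itself 3.6 kcal/mol with the median added gives 5.4 kcal/mol, 0.7 kcal/mol from the 6.1 kcal/mol at ωB97M-V/def2-TZVP: within that allowance; without the median added the miss is 2.5 kcal/mol; this step is itself among the 153 steps counted.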